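`CC[C:4]#[N+:2][N-:8]C.[CH:9]#[CH:7]>>CC[c:4]1[n:2][n:8](C)[cH:7][cH:9]1`

`C[N-:8][N+:2]#[C:4]C(F)(F)F.[CH:9]#[CH:7]>>C[n:8]1[n:2][c:4](C(F)(F)F)[cH:9][cH:7]1`

Taken from left to right as drawn, the one reaction is a 1,3-dipolar cycloaddition of a nitrile imine to an alkyne and so is the other.

One group separates the two structures: the ethyl member carries an ethyl group on C4, and the trifluoromethyl member carries a trifluoromethyl group there. On the left-hand side of each reaction stand two separate molecules. One is a nitrile imine, an open chain of C4, N2 and N8 with a methyl group on N8, a triple bond C4-N2, a formal positive charge on N2 and a formal negative charge on N8. The other is acetylene, with its triple bond C9-C7. On the right-hand side of each reaction stands one molecule, a pyrazole: a five-membered ring of C4, N2, N8, C7 and C9, with no formal charges. Two bonds form in both members, C4-C9 and N8-C7, and they close the ring. The triple bonds C4-N2 and C9-C7 are lost, and each of these atom pairs is joined by a ring bond on the right-hand side. The changed group stands directly on C4, an atom whose bonds change. On the left-hand side it is bound to the carbon end of the chain, at the triple bond C4-N2. On the right-hand side it is bound to the ring carbon between N2 and C9, at the new bond C4-C9.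

Neither the kind of energy nor the medium changes: each number is an electronic reaction energy in the gas phase; one definition serves both members: right-hand side less left-hand side, taken between the separate, relaxed molecules of the two sides; reaction energies are ranked with their signs, the more negative being the lower, and not ranked at 1.0 kcal/mol or less apart; reactants and products keep the structures optimised at B3LYP-D3(BJ)/def2-SVP, at whichever level their energy is computed.

The ethyl member has a reaction energy of -111.4 kcal/mol at M06-2X/def2-TZVP, the trifluoromethyl member one of -117.3 kcal/mol, so that the trifluoromethyl member lies 5.9 kcal/mol lower.

For the reaction energy at ωB97M-V/def2-TZVP the calculation returns -114.4 kcal/mol for the ethyl member and -119.7 kcal/mol for the trifluoromethyl member: the trifluoromethyl member is lower in reaction energy by 5.3 kcal/mol.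

The difference, the trifluoromethyl member's reaction energy less the ethyl member's, is itself a reaction energy: that of a formal exchange, the trifluoromethyl member's reaction run forwards and the ethyl member's run backwards.

Between M06-2X/def2-TZVP and ωB97M-V/def2-TZVP the shifts in reaction energy are -3.0 kcal/mol for the ethyl member, -2.4 kcal/mol for the trifluoromethyl member; the difference reads -5.9 kcal/mol at M06-2X/def2-TZVP and -5.3 kcal/mol at ωB97M-V/def2-TZVP and so changes by 0.6 kcal/mol.

From 136 reactions of this class 114 pairs were formed and counted: one reaction energy shifts by 4.3 kcal/mol and a pair's difference by 0.3 kcal/mol (median sizes); in eight pairs out of ten the difference changes by 0.6 kcal/mol at most; of 89 pairs with a lower member at M06-2X/def2-TZVP, that member is still the lower at ωB97M-V/def2-TZVP in 85, the other one in none, and the call is too close in 4; that count includes this pair.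

For a pair of the class that was not counted, no correction is applied: the difference at M06-2X/def2-TZVP is taken over at ωB97M-V/def2-TZVP, and eight times out of ten that misses by 0.6 kcal/mol or less; the lower member stays the lower in 85 of 89 pairs that can be ranked; for a single reaction energy the median shift is 4.3 kcal/mol, two times the difference's 0.3 kcal/mol or more; what is measured is the change of level, not the error of either level.

In this pair the difference changes by 0.6 kcal/mol, within the rule's 0.6 kcal/mol; and the trifluoromethyl member keeps the lower reaction energy from M06-2X/def2-TZVP to ωB97M-V/def2-TZVP.

How often such an estimate holds was counted on some computed cases of the class; for further cases it may hold less often.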